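Which bonds have to be made and which broken, and between which atoms? Take the reaction as drawn: `CC(=O)[CH:8]=[N+:4]=[N-:2].C[C:1](CO)=[CH2:9]>>CC(=O)[C@H:8]1[N:4]=[N:2][C@@:1](C)(CO)[CH2:9]1`. The step drawn here, read from left to right, is a 1,3-dipolar cycloaddition of a diazo compound to an alkene.

Two bonds form, C8-C9 and N2-C1, and no bond breaks outright. C8-N4 drops to a single bond. C9-C1 drops to a single bond as well.

What do you start from? On the left stands the diazo compound `CC(=O)[CH:8]=[N+:4]=[N-:2]`. Its C8 carries one hydrogen and an acetyl group, and a double bond joins C8 to N4. N4 bears the formal plus charge, and the terminal N2 bears the formal minus charge. The alkene `[CH2:9]=[C:1](C)CO` has its double bond between C1 and C9. What sits on those two atoms? C9 is a methylene end with two hydrogens, while C1 carries a methyl group and a hydroxymethyl group and has no hydrogen. The acetyl oxygen and the hydroxyl oxygen carry no labels, and none of the changing bonds touches them.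

Which end meets which? The terminal nitrogen N2 meets the substituted carbon C1, and C8 meets the methylene end C9. N4 and N2 are drawn with a double bond between them on both sides of the arrow. At the saddle point the reacting atoms form a ring of five atoms, and the acetyl carbonyl group there is s-trans to the C8-N4 bond.

What is new in the product, `CC(=O)[C@@H:8]1[CH2:9][C@:1](C)(CO)[N:2]=[N:4]1`? It has a five-membered ring of C8, N4, N2, C1 and C9, with both nitrogens neutral. C8 now bears the acetyl group and one hydrogen, C1 bears the methyl and hydroxymethyl groups, and both are drawn as stereocentres.

Barriers from the separated molecules, in electronic energy, in the gas phase, on geometries optimised at B3LYP-D3(BJ)/def2-SVP. From M06-2X/def2-TZVP to ωB97M-V/def2-TZVP this step's barrier goes from 21.1 kcal/mol to 19.2 kcal/mol: by -1.9 kcal/mol. Its class, 633 steps computed alike, has a median of -1.5 kcal/mol for that change, with eight of ten from -2.0 kcal/mol to -0.9 kcal/mol: this step lies inside that span. A next step of this class computed alike: its barrier at M06-2X/def2-TZVP plus the class's median, give or take 0.6 kcal/mol, is what to expect at ωB97M-V/def2-TZVP: it held in eight of ten or more of these steps. This step's own sum, 19.6 kcal/mol, misses its barrier at ωB97M-V/def2-TZVP by 0.4 kcal/mol: within the allowance.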